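Notes to self, one pair to keep straight. The trifluoroacetyl member: `C/[N:4]=[N+:6](\C)[N-:9]C(=O)C(F)(F)F.CS[C:3]#[C:5]C>>CS[C:3]1=[C:5](C)[N:9](C(=O)C(F)(F)F)[N:6](C)[N:4]1C`. The methoxycarbonyl member: `COC(=O)[N-:9]/[N+:6](C)=[N:4]/C.CS[C:3]#[C:5]C>>COC(=O)[N:9]1[N:6](C)[N:4](C)[C:3](SC)=[C:5]1C`. The two reactions shown share their class: either one, taken from left to right as drawn, is a 1,3-dipolar cycloaddition of an azimine to an alkyne.

The single change between the two structures is the group on N9: trifluoroacetyl in the trifluoroacetyl member, methoxycarbonyl in the methoxycarbonyl member. Both groups bond to N9 through a carbonyl carbon. On that carbon the trifluoroacetyl member carries a trifluoromethyl group, the methoxycarbonyl member a methoxy group.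

The left-hand side of each member is two separate molecules. One is the azimine, a chain of N4, N6 and N9, with a double bond between N4 and N6, a positive formal charge on N6 and a negative one on N9; N4 and N6 each carry a methyl group. The other is the alkyne, identical in both members: C3 and C5 joined by a triple bond, a methylthio group on C3, a methyl group on C5. The right-hand side is one molecule, with a five-membered ring of C3, C5, N9, N6 and N4.

Two bonds form: N4-C3 and N9-C5. N4-N6 drops to a single bond. C3-C5, triple on the left, is a double bond on the right. The formal charges on N6 and N9 are gone.

N9 is itself an atom whose bonds change, and the group sits on it on both sides: at the negatively charged end of the azimine on the left, on a ring atom bonded to C5 and N6 on the right. The carbonyl carbon is next to N9; the trifluoromethyl or methoxy group stands two bonds from N9.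

For both members the reaction energy is taken between the separate, relaxed molecules of the two sides, right-hand side less left-hand side; only the level changes; the reaction energies stay electronic and in the gas phase; at neither level is a structure relaxed again: reactants and products stand as optimised at B3LYP-D3(BJ)/def2-SVP; reaction energies are ranked with their signs, the more negative being the lower, and not ranked at 1.0 kcal/mol or less apart. At B3LYP/def2-SVP the trifluoroacetyl member shows a reaction energy of -56.0 kcal/mol, the methoxycarbonyl member one of -57.5 kcal/mol: a difference of 1.5 kcal/mol, and the methoxycarbonyl member lies lower. The trifluoroacetyl member's reaction energy at B3LYP-D3(BJ)/def2-SVP amounts to -67.3 kcal/mol, the methoxycarbonyl member's to -67.8 kcal/mol: a difference of 0.5 kcal/mol, too close to call. The difference, the methoxycarbonyl member's reaction energy less the trifluoroacetyl member's, is itself a reaction energy: that of a formal exchange, the methoxycarbonyl member's reaction run forwards and the trifluoroacetyl member's run backwards. Between B3LYP/def2-SVP and B3LYP-D3(BJ)/def2-SVP the shifts in reaction energy are -11.3 kcal/mol for the trifluoroacetyl member, -10.3 kcal/mol for the methoxycarbonyl member: the difference goes from -1.5 kcal/mol to -0.5 kcal/mol, a change of 1.0 kcal/mol. From 390 reactions of this class 590 pairs were formed and counted: one reaction energy shifts by 8.0 kcal/mol and a pair's difference by 0.5 kcal/mol (median sizes); in eight pairs out of ten the difference changes by 0.9 kcal/mol at most; for the 477 pairs that can be ranked at B3LYP/def2-SVP, the ranking at B3LYP-D3(BJ)/def2-SVP is the same in 439, reversed in none and too close to call in 38; the pairs counted for the class include this pair. For one more pair from the class, the difference at B3LYP/def2-SVP is kept as the estimate at B3LYP-D3(BJ)/def2-SVP, with 0.9 kcal/mol either way covering eight cases out of ten; in 439 of the 477 ranked pairs the lower member stays the same; one reaction energy alone shifts by 8.0 kcal/mol in the median, at least double the 0.5 kcal/mol of a difference; whether either level is right in itself, these counts do not say. The rule, applied to this pair, misses by 1.0 kcal/mol, outside the 0.9 kcal/mol allowed; and a ranking is possible at B3LYP/def2-SVP (the methoxycarbonyl member lower) but not at B3LYP-D3(BJ)/def2-SVP.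

How often such an estimate holds was counted on some computed cases of the class; for further cases it may hold less often.

With the geometries unchanged, a better level, ωB97M-V/def2-TZVP, gives reaction energies of -64.3 kcal/mol for the trifluoroacetyl member and -66.0 kcal/mol for the methoxycarbonyl member. By those values the methoxycarbonyl member has the lower reaction energy.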